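Let me set out what the forecaster could see, and what not. It saw the two drawn structures, the list of changing bonds, the method and the medium. It saw no energy, no length and no bond order from the calculation.

I read the structures myself before anything else. The reactant is `C[C:9](=O)[O:6][N:1]1C[CH2:3]1`. N1 sits in a three-membered ring with two methylene carbons, and C3 is one of them. N1 also carries O6, and O6 carries the acetyl carbon C9. The product is `C[C:9](=O)[CH2:3]C[N:1]=[O:6]`, an open chain with a ketone on one side and a nitroso group on the other. I commit to the bond list. C3-N1 breaks. C9-O6 breaks. C3-C9 forms. N1-O6 rises to a double bond. The four reacting atoms C3, N1, O6 and C9 make a ring of four at the transition state. Good. That is all the drawings give me.

Now the forecast. The forecaster pictured an alkyl group shifting over a pair of heteroatoms in a closed four-atom array, and it expected such a shift to be costly in itself. The forecaster reasoned that the small ring should make its carbon-nitrogen bond weak and cheap to stretch. It thought the nitrogen-oxygen single bond would be weak too and ready to become a double bond. The forecaster judged that the acetyl carbon would take up the migrating carbon readily. Against that, it expected poor overlap between the migrating carbon and both of its partners in the four-atom array. From this balance the forecaster guessed its barrier. On geometry, the forecaster argued that both breaking bonds should be stretched considerably before the new carbon-carbon bond could gain strength. It guessed one length for each of the two breaking bonds, and it expected a central transition state.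

Next, the calculation. I look at the geometry of the saddle point, where the calculation gives C3-N1 at 1.87 Å and C9-O6 at 1.95 Å and C3-C9 at 2.25 Å at the transition state. Lengths alone tell me little about shares, and I need bond orders. A word on what they are: the charges are IAO charges and the bond orders are of Wiberg's kind, in the IAO basis, at B3LYP-D3(BJ)/def2-SVP on the data set's geometries. The two breaking bonds come with a C3-N1 bond order of 0.47 at the transition state and a C9-O6 bond order of 0.31. The forming bond comes with a C3-C9 bond order of 0.29, and beside it the calculation gives an N1-O6 bond order of 1.26. On how far each breaking bond has come: C3-N1 has made 54% of its change in bond order, and C9-O6 has made 72% of its change in bond order. For the new bond, C3-C9 has made 30% of its change in bond order. Over the set, on average the three forming and breaking bonds stand at 52% of their change in bond order.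

Now I need energies, and a convention for them: the level is B3LYP-D3/TZVP in the gas phase and the energies are given in electronic energy, unless something else is named; a barrier is counted from the reactant as the data set optimised it on its own. The saddle point and the energies, at B3LYP-D3/TZVP, come from the RGD1 data set, which assigned the saddle point to this reaction with a trained classifier and reports no path followed from it at a DFT level; ours, on the data set's geometries, are the bond orders and charges, at B3LYP-D3(BJ)/def2-SVP. The data set lists this step in the opposite direction: the side told here as the reactant is the one that it lists as the product, and the barrier told here is counted from the data set's own energies of the saddle point and of that side.

How high is the climb? The calculation gives a 74.8 kcal/mol barrier in electronic energy at B3LYP-D3/TZVP in the gas phase (above the reactant as the data set optimised it on its own). What lies between the two sides? The calculation gives a -2.7 kcal/mol reaction energy in electronic energy at B3LYP-D3/TZVP in the gas phase (between the molecules of the two sides, each as the data set optimised it on its own). For the way back the calculation gives a 77.5 kcal/mol reverse barrier in electronic energy at B3LYP-D3/TZVP in the gas phase (above the product as the data set optimised it on its own).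

I go through the verdicts one item at a time. On the ring bond: the blind forecast of 2.10 Å for C3-N1 at the transition state was 0.23 Å too long. On the acyl bond: the forecast of 1.90 Å for C9-O6 was 0.05 Å too short, which counts as a hit. On the place of the saddle point: the blind forecast that the transition state would be central holds: this is a central transition state. On the barrier: the blind forecast of 40.0 kcal/mol for the barrier in electronic energy at B3LYP-D3/TZVP in the gas phase (above the reactant as the data set optimised it on its own) was 34.8 kcal/mol too low.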